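Let's put the step on the board: `CC(=O)c1ccc([C:2](=[O:3])[CH:9]=[C:1]=[O:10])cc1.C[C:8]#[CH:6]>>CC(=O)c1ccc(-[c:2]2[o:3][c:8](C)[cH:6][c:1](=[O:10])[cH:9]2)cc1`. As drawn, from left to right, this step is a [4+2] cycloaddition of an alpha-oxoketene with an alkyne to a 4H-pyran-4-one.

Which bonds do you have to make? Two of them: O3-C8 and C1-C6. Which bonds do you have to break? None: no pair of atoms bonded on the left is apart on the right, and all other changes in the drawing are changes of bond order.

Now look at what you start from. On the left stand two molecules. In the alpha-oxoketene, C2 is a ketone carbon, double-bonded to O3. It also carries a benzene ring, which has an acetyl group para to C2. C9 carries one hydrogen and links C2 to C1, and C1 is the ketene carbon, double-bonded to C9 on one side and to O10 on the other. The alkyne is propyne: C8 and C6 share the triple bond, C8 carries the methyl group and C6 carries a hydrogen.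

What do you have on the right? One molecule, with a new six-membered ring. Walk round it: O3, C8, C6, C1, C9, C2, and back to O3. O3 is now the ring oxygen. Which end of the alkyne is bonded to which partner? The methyl-bearing C8 is bonded to O3, and the hydrogen-bearing C6 is bonded to C1, which is the ring's carbonyl carbon and bears O10.

What has become of the drawn bonds? O3-C2 drops to a single bond, C2-C9 rises to a double bond, and C9-C1 drops to a single bond. C8-C6, triple on the left, is a double bond on the right.

Both levels are run on one set of geometries, from B3LYP-D3(BJ)/def2-SVP; all energies are electronic energies in the gas phase; each reaction energy is taken between the separate, relaxed molecules of the two sides. For this step the calculation gives a reaction energy of -63.9 kcal/mol at B3LYP-D3(BJ)/def2-SVP and of -57.6 kcal/mol at ωB97M-V/def2-TZVP; that is a shift of +6.3 kcal/mol. In this class, with 277 steps counted, the median shift is +6.0 kcal/mol and eight of ten fall between +4.5 kcal/mol and +7.2 kcal/mol; this step is among those counted and lies inside that span. For a further step in this class, the reaction energy at ωB97M-V/def2-TZVP is estimated as the one at B3LYP-D3(BJ)/def2-SVP plus 6.0 kcal/mol; the margin is 1.5 kcal/mol (how far the span above reaches from its median); the margin is on the shift between the two levels alone, not on how accurate either level is. Applied to this step, the rule turns -63.9 kcal/mol into -57.9 kcal/mol (plus 6.0 kcal/mol); at ωB97M-V/def2-TZVP the calculation gives -57.6 kcal/mol; the difference, 0.3 kcal/mol, is inside the margin.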